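`C[Si](C)(C)[C@@:4]1(C)[CH2:8][C:7](=O)[CH2:5]1`

Bonds for this step: nothing to make between separate atoms, two to break, C8-C4 and C5-C7, in `C[Si](C)(C)[C@@:4]1(C)[CH2:8][C:7](=O)[CH2:5]1>>C[Si](C)(C)[C:4](C)=[CH2:5].O=[C:7]=[CH2:8]`. The step drawn here, read from left to right, is a [2+2] cycloreversion of a cyclobutanone to a ketene and an alkene. One molecule is drawn on the left and two on the right, with the same atoms shared out between them. The four-membered ring of the reactant runs C4, C8, C7, C5 and back to C4. C7 is the carbonyl carbon; C8 and C5 are methylene carbons with two hydrogens each. C4 bears a methyl group and a trimethylsilyl group, the latter bound through silicon, and carries no hydrogen. Note to self: the two bonds that break lie opposite each other in the ring. C8-C7 rises to a double bond, and the oxygen on C7 makes that fragment the ketene. C4-C5 rises to a double bond, and that fragment is the alkene, with silicon attached directly to C4 and a bare methylene end at C5. Sharing out the heavy atoms: the ketene takes C7, C8 and the oxygen, and the alkene takes C4, C5, the methyl carbon and the trimethylsilyl group. Barriers are told in electronic energy, at B3LYP-D3(BJ)/def2-SVP; a solvent model enters by single points alone, on the geometries optimised in the gas phase; a barrier is counted from the reactant at its lowest located minimum. This step has a barrier of 40.8 kcal/mol in a conductor-like polarizable continuum model of acetonitrile and one of 41.7 kcal/mol in the SMD (solvation model based on density) continuum model of acetonitrile; the shift with the change of model is +0.9 kcal/mol. Across the 53 steps counted in this class, a median shift of +1.1 kcal/mol is found, and a span of +0.8 kcal/mol to +1.4 kcal/mol for eight of ten; this step, itself counted, lies within that span. Turning to a further step of this class, add 1.1 kcal/mol to the value in the conductor-like model of acetonitrile, and the result estimates that step's barrier in the SMD model of acetonitrile; the margin that goes with the estimate is 0.3 kcal/mol, the farthest that the span runs from its median; the margin tells how well the one model's barrier can stand in for the other's, nothing on either model's accuracy. For the step at hand, 40.8 kcal/mol plus 1.1 kcal/mol gives 41.9 kcal/mol; the barrier computed in the SMD model of acetonitrile is 41.7 kcal/mol, so that 0.2 kcal/mol lies between the two, inside the margin; without the 1.1 kcal/mol of the rule the gap is 0.9 kcal/mol.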